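Question: for the ring opening `C[C:5]1=[C:3](N)[O:2][NH:6][CH2:7]1>>[O-:2][NH+:6]=[CH2:7].C[C:5]#[C:3]N`, how does the computed barrier depend on the level at which the energy is evaluated?

Answer. Two bonds have to be broken and none made. C7-C5 breaks, and C3-O2 breaks. The reactant `C[C:5]1=[C:3](N)[O:2][NH:6][CH2:7]1` is a ring of five atoms, O2, C3, C5, C7 and N6, with an amino group on C3 and a methyl group on C5. Cutting these two bonds takes the ring apart into two fragments. One fragment keeps O2, N6 and C7 and becomes `[O-:2][NH+:6]=[CH2:7]`, in which C7-N6 rises to a double bond, N6 carries a formal positive charge and O2 a formal negative charge. The other fragment keeps C3 and C5 with their two substituents and becomes `C[C:5]#[C:3]N`, where the bond between the two carbons is drawn as a triple bond. At the saddle point the reacting atoms form a ring of five atoms. The saddle point and the minima on both sides of it were optimised at B3LYP-D3(BJ)/def2-SVP in the gas phase, and every other level named below is a single point on those geometries.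

What is open is this. How high is the barrier at the level of the geometries? What do the other levels give for the same saddle point and the same minima? What does each give for the reaction energy? By how much does each barrier differ from that of the geometries' own level?

One convention comes before any energy: unless something else is named, an energy here is an electronic energy at B3LYP-D3(BJ)/def2-SVP in the gas phase, and a barrier is counted from the minimum at the reactant end of the path.

As for the barriers, the barrier in electronic energy above the minimum at the reactant end of the path in the gas phase, always with the saddle point and the minima on both sides as optimised at B3LYP-D3(BJ)/def2-SVP, comes to 64.0 kcal/mol at B3LYP-D3(BJ)/def2-SVP, 64.2 kcal/mol at B3LYP/def2-SVP, 68.8 kcal/mol at M06-2X/def2-TZVP and 70.7 kcal/mol at ωB97M-V/def2-TZVP.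

The reaction energies are taken in the same order of levels. The geometries' own level yields a 42.5 kcal/mol reaction energy in electronic energy between the minima at the two ends of the path at B3LYP-D3(BJ)/def2-SVP in the gas phase. Leaving out the dispersion term, the calculation finds a 40.3 kcal/mol reaction energy in electronic energy between the minima at the two ends of the path at B3LYP/def2-SVP//B3LYP-D3(BJ)/def2-SVP in the gas phase. Next comes a 45.9 kcal/mol reaction energy in electronic energy between the minima at the two ends of the path at M06-2X/def2-TZVP//B3LYP-D3(BJ)/def2-SVP in the gas phase. The remaining level has a 48.3 kcal/mol reaction energy in electronic energy between the minima at the two ends of the path at ωB97M-V/def2-TZVP//B3LYP-D3(BJ)/def2-SVP in the gas phase.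

Now the shifts of the barrier. For the dispersion term, at B3LYP-D3(BJ)/def2-SVP, in electronic energy, the D3(BJ) dispersion term moves the barrier, counted from the minimum at the reactant end of the path, by 0.2 kcal/mol, which counts as about the same. Set against B3LYP-D3(BJ)/def2-SVP, M06-2X/def2-TZVP//B3LYP-D3(BJ)/def2-SVP raises the barrier, counted from the minimum at the reactant end of the path, by 4.8 kcal/mol, both in electronic energy in the gas phase. Set against B3LYP-D3(BJ)/def2-SVP, ωB97M-V/def2-TZVP//B3LYP-D3(BJ)/def2-SVP raises the barrier, counted from the minimum at the reactant end of the path, by 6.7 kcal/mol, both in electronic energy in the gas phase.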